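`CO[B:4](OC)[C@@H:8]1[CH:7]=[CH:6][CH:9]=[C:5]1c1ccco1>>CO[B:4](OC)[C@H:7]1[CH:8]=[C:5](c2ccco2)[CH:9]=[CH:6]1`

`CO[B:4](OC)[C@H:8]1[CH:7]=[CH:6][CH:9]=[C:5]1c1ccncc1>>CO[B:4](OC)[C@@H:7]1[CH:8]=[C:5](c2ccncc2)[CH:9]=[CH:6]1`

Read from left to right, both reactions drawn here are of one class: each is a [1,5]-sigmatropic shift of a boryl group around a cyclopentadiene ring.

The single change between the two structures is the group on C5: the 2-furyl member carries a 2-furyl group there, the 4-pyridyl member a 4-pyridyl group. The 2-furyl group is a five-membered ring with one oxygen, joined through the carbon beside that oxygen. The 4-pyridyl group is a six-membered ring with one nitrogen, joined through the carbon opposite that nitrogen.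

Each reactant is a cyclopentadiene whose ring carbons run C8, C7, C6, C9, C5 and back to C8. C8 is the one saturated ring carbon: it holds a hydrogen and a dimethoxyboryl group, attached through B4. The ring double bonds are C7-C6 and C9-C5.

In both members, the bond B4-C7 forms and the bond B4-C8 breaks. C7-C6 and C9-C5 drop to single bonds, while C8-C5 and C6-C9 rise to double bonds. The two methoxy groups on boron stay in place.

C7 and C5 are the two ring neighbours of C8. The changed group therefore sits next to an atom that loses a bond, and C5 has no bond to boron at either end.

Each product is an isomer of its reactant: a cyclopentadiene with C7 as the saturated ring carbon, holding the hydrogen and the dimethoxyboryl group. The 2-furyl or 4-pyridyl group remains on C5, which is now a carbon of the C8-C5 double bond.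

Two barriers that lie 1.0 kcal/mol or less apart count as too close to call; both media are asked on one set of geometries, optimised in the gas phase; electronic energy and the level B3LYP-D3(BJ)/def2-SVP hold for every barrier here; a barrier means, for both members, the height above the reactant at its lowest located minimum. In the gas phase the barrier is 17.7 kcal/mol for the 2-furyl member and 14.8 kcal/mol for the 4-pyridyl member; the 4-pyridyl member's is the lower by 2.9 kcal/mol. The barriers in a conductor-like polarizable continuum model of acetonitrile are 15.7 kcal/mol for the 2-furyl member and 14.8 kcal/mol for the 4-pyridyl member; at 0.9 kcal/mol apart the two are too close to call. Going from the gas phase to the conductor-like model of acetonitrile, the barrier of the 2-furyl member moves by -2.0 kcal/mol, that of the 4-pyridyl member by 0.0 kcal/mol; with its sign, as the 4-pyridyl member's barrier less the 2-furyl member's, the gap reads -2.9 kcal/mol and then -0.9 kcal/mol: a move of 2.0 kcal/mol. Across 71 counted pairs of 53 reactions in this class, the sizes of the moves have these medians: 0.1 kcal/mol for a barrier, 0.2 kcal/mol for a gap; for eight of ten gaps the move is 0.9 kcal/mol or less; of the 45 pairs whose gap is called in the gas phase, the order is kept in the conductor-like model of acetonitrile by 30, turned round by none and too close to call for 15; this pair is among those counted. If a further pair of this class is in question, the estimate of the gap in the conductor-like model of acetonitrile is the gap in the gas phase, to within 0.9 kcal/mol in eight cases of ten; against a gap's 0.2 kcal/mol, a barrier's own median move is 0.1 kcal/mol: no more; these numbers are on the change of medium alone, not on how true the continuum model is. With 2.0 kcal/mol, the move of this pair's gap lies beyond the 0.9 kcal/mol that eight of ten keep; the order of the two is called in the gas phase and too close to call in the conductor-like model of acetonitrile.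

How often such an estimate holds was counted on some computed cases of the class; for further cases it may hold less often.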